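Where on its path does the saddle point of this step lie? I begin with the drawing: `c1cc([N+:4]([BH3-:7])=[CH2:6])co1>>c1cc([N:4]([BH2:7])[CH3:6])co1`. The step drawn here, read from left to right, is a hydride shift from boron to carbon in the Lewis adduct of a borane and an imine. The step starts from the Lewis adduct of the borane and the imine, and the B-N bond stays; the saddle point and the path are computed here for that adduct alone, in the gas phase.

I read the left side. B7 carries H7 and two other hydrogens, and it is bonded to N4. N4 is double-bonded to C6 and also holds the ring. The ring is five-membered, with one oxygen in it. N4 carries a formal positive charge, B7 a formal negative one. Now the right side. The former H7 sits on C6, which has three hydrogens. B7 keeps its two other hydrogens. Neither N4 nor B7 has a formal charge. I list the changes. H7-C6 forms. B7-H7 breaks. C6-N4 drops to a single bond.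

I have my questions. How long are the two bonds at the saddle point? How far has each come? What happens to the charges on the atoms involved? Only then: how high is the climb?

I go to the saddle point. The optimised structure has lengths of 2.00 Å for H7-C6 and 1.26 Å for B7-H7 at the transition state. For scale, I set beside them a B7-H7 distance of 1.22 Å at the reactant end of the path and an H7-C6 distance of 1.10 Å at the product end of the path. The structure has a single imaginary frequency of 390i cm-1. What moves in that mode? Of the stretching of the two forming and breaking bonds in the imaginary mode, H7-C6 makes up 99%.

Now bond orders. Bond orders are Wiberg bond orders in the IAO basis and charges are IAO charges, at B3LYP-D3(BJ)/def2-SVP. The two bonds stand at an H7-C6 bond order of 0.09 at the transition state and a B7-H7 bond order of 0.81. C6-N4 shows a C6-N4 bond order of 1.50. How far has each of the two travelled? H7-C6 has covered 9% of the way to its product bond order. Beside it, B7-H7 has covered 17% of the way to its product bond order. The two forming and breaking bonds have made 13% of their change in bond order on average, with a synchronicity of 0.69 at the transition state. So where does it lie? The saddle point is early, and the path runs in one stage.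

What of the charges? H7 has a charge of -0.04 e on H7 at the reactant end of the path and a charge of 0.01 e on H7 at the transition state. B7 has a charge of -0.35 e on B7 at the reactant end of the path and a charge of -0.26 e on B7 at the transition state. C6 has a charge of -0.08 e on C6 at the reactant end of the path and a charge of 0.00 e on C6 at the transition state.

Now the climb. Unless something else is named, an energy here is a free energy (harmonic, 1 atm) at ωB97M-V/def2-TZVP on geometries from B3LYP-D3(BJ)/def2-SVP in the gas phase and a barrier is counted from the minimum at the reactant end of the path. On the geometries optimised at B3LYP-D3(BJ)/def2-SVP, the saddle point's and those of the minima on both sides, the barrier in free energy (harmonic, 1 atm) above the minimum at the reactant end of the path in the gas phase comes to 26.0 kcal/mol at B3LYP-D3(BJ)/def2-SVP, 25.8 kcal/mol at B3LYP/6-31G(d), 25.9 kcal/mol at B3LYP-D3(BJ)/def2-TZVP, 25.9 kcal/mol at M06-2X/6-31G(d) and 25.1 kcal/mol at ωB97M-V/def2-TZVP. And with a continuum around the adduct? The barrier, counted from the reactant at its lowest located minimum, rises by 3.4 kcal/mol on the way from the gas phase into the SMD (solvation model based on density) continuum model of acetonitrile, at B3LYP-D3(BJ)/def2-SVP, in electronic energy. Where does the step end? I land on a reaction energy that comes to -31.8 kcal/mol in free energy (harmonic, 1 atm) between the minima at the two ends of the path at ωB97M-V/def2-TZVP//B3LYP-D3(BJ)/def2-SVP in the gas phase.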